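Look at this drawing with me: `O=[C:6]=[C:4](Cl)Cl.Cl[C:9]#[CH:5]>>O=[C:6]1[C:4](Cl)(Cl)[CH:5]=[C:9]1Cl`. Which groups sit on the reacting atoms? Two chlorines sit on C4, an oxygen is double-bonded to C6, one chlorine sits on C9, and one hydrogen sits on C5. Which bonds must form? The new bonds are C4-C5 and C6-C9. The product carries a four-membered ring.

The step drawn here, read from left to right, is a [2+2] cycloaddition of a ketene with an alkyne to a cyclobutenone.

What would you expect from the structures alone? The forecaster expected the central ketene carbon C6 to be the electrophilic site. The forecaster reasoned that the two chlorines on C4 should make the ketene more electrophilic. They should also stabilize the negative charge that builds on the enolate-like fragment, so this ketene should react faster than the parent. The single chlorine on C9 should have a weaker effect, and the forecaster thought the arrangement slightly less comfortable. The forecaster concluded that the barrier should sit below that of an unactivated pair.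

And the overall energy change? The forecaster reasoned that a triple bond and a cumulated double bond would give way to two sigma bonds and an ordinary ring double bond. Ketene and alkyne should both store considerable energy, and the product double bond should be conjugated with the carbonyl. The forecaster argued that alkyne cycloadditions should release more than alkene ones. The step was expected to run strongly downhill.

So how high is the barrier? Unless something else is named, an energy here is an electronic energy at ωB97M-V/def2-TZVP on geometries from B3LYP-D3(BJ)/def2-SVP in the gas phase, and a barrier is counted from the separated molecules. The calculation arrives at a barrier of 23.0 kcal/mol in electronic energy above the separated molecules at ωB97M-V/def2-TZVP//B3LYP-D3(BJ)/def2-SVP in the gas phase. The blind forecast of 23.0 kcal/mol for the barrier in electronic energy above the separated molecules at ωB97M-V/def2-TZVP//B3LYP-D3(BJ)/def2-SVP in the gas phase was exactly right, which counts as a hit.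

Now bring in the vibrations. Zero-point energy brings you to a barrier of 22.9 kcal/mol in electronic energy with zero-point energy above the separated molecules at ωB97M-V/def2-TZVP//B3LYP-D3(BJ)/def2-SVP in the gas phase. Enthalpy comes next, with a barrier of 22.4 kcal/mol in enthalpy above the separated molecules at ωB97M-V/def2-TZVP//B3LYP-D3(BJ)/def2-SVP in the gas phase.

What about free energy? That quantity, taken for activation, is the height of the saddle point once heat and entropy are both counted. The harmonic treatment gives you a barrier of 33.1 kcal/mol in free energy (harmonic, 1 atm) above the separated molecules at ωB97M-V/def2-TZVP//B3LYP-D3(BJ)/def2-SVP in the gas phase. Treat the low modes after Grimme and you reach a barrier of 33.8 kcal/mol in free energy (low modes after Grimme, 1 atm) above the separated molecules at ωB97M-V/def2-TZVP//B3LYP-D3(BJ)/def2-SVP in the gas phase. Next comes the standard state, where the harmonic treatment brings a barrier of 31.2 kcal/mol in free energy (harmonic, 1 M) above the separated molecules at ωB97M-V/def2-TZVP//B3LYP-D3(BJ)/def2-SVP in the gas phase. The low-mode treatment on that standard state brings a barrier of 31.9 kcal/mol in free energy (low modes after Grimme, 1 M) above the separated molecules at ωB97M-V/def2-TZVP//B3LYP-D3(BJ)/def2-SVP in the gas phase.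

And where does the step lead? The step shows a reaction energy in electronic energy between the separate, relaxed molecules of the two sides at ωB97M-V/def2-TZVP//B3LYP-D3(BJ)/def2-SVP in the gas phase that comes to -59.9 kcal/mol. The blind forecast of -48.0 kcal/mol for the reaction energy in electronic energy between the separate, relaxed molecules of the two sides at ωB97M-V/def2-TZVP//B3LYP-D3(BJ)/def2-SVP in the gas phase was 11.9 kcal/mol too high. The path carries a reaction energy in electronic energy between the minima at the two ends of the path at ωB97M-V/def2-TZVP//B3LYP-D3(BJ)/def2-SVP in the gas phase that comes to -56.8 kcal/mol. The path also carries a reaction energy in electronic energy between the minima at the two ends of the path at B3LYP-D3(BJ)/def2-SVP in the gas phase that comes to -57.6 kcal/mol.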